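`C[N:8](C)[C:2](=[O:1])[C:5](=O)NO`

Bond changes to keep straight for this step: N8-C5 forms, while C5-C2 breaks and N8-C2 breaks. The whole thing, with labels, is `C[N:8](C)[C:2](=[O:1])[C:5](=O)NO>>[O+:1]#[C-:2].C[N:8](C)[C:5](=O)NO`.

Reading the reactant `C[N:8](C)[C:2](=[O:1])[C:5](=O)NO`: C2 is a carbonyl carbon that carries O1, the dimethylamino nitrogen N8 on one side and the second carbonyl carbon C5 on the other. C5 in turn carries its own oxygen and the nitrogen of the hydroxyamino end. C2 has to let go of both neighbours, and these two neighbours have to join up with each other. What leaves is C2 with O1, as `[C-:2]#[O+:1]`, and what stays is `C[N:8](C)[C:5](=O)NO`, where N8 sits directly on C5. At the saddle point N8, C2 and C5 make a three-membered ring of reacting atoms; O1 stands outside that ring, attached to C2.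

The methyl groups on N8 and the hydroxyamino end on C5 are drawn the same on both sides of the arrow, and I leave them alone here.

Note to self on how the energies were obtained: saddle point and the minima on both sides were optimised at B3LYP-D3(BJ)/def2-SVP, and every other level is a single point on those structures. Convention for everything below: unless something else is named, an energy here is an electronic energy at B3LYP-D3(BJ)/def2-SVP in the gas phase, and a barrier is counted from the minimum at the reactant end of the path.

Questions I want answered. How high is the barrier for squeezing C2 out between N8 and C5? How does that number look at each of the other levels? What does the dispersion term do to it? And where does the product side end up?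

Barriers across the levels: keeping the structures of the saddle point and of the minima on both sides as B3LYP-D3(BJ)/def2-SVP gave them, the barrier in electronic energy above the minimum at the reactant end of the path in the gas phase is 73.0 kcal/mol at B3LYP-D3(BJ)/def2-SVP, 74.1 kcal/mol at B3LYP/def2-SVP, 69.4 kcal/mol at M06-2X/def2-TZVP and 69.5 kcal/mol at ωB97M-V/def2-TZVP.

Reaction energies next, in the same order of levels. The geometry's own level yields a reaction energy of 15.1 kcal/mol in electronic energy between the minima at the two ends of the path at B3LYP-D3(BJ)/def2-SVP in the gas phase. Leaving out the dispersion term, the calculation has a reaction energy of 15.6 kcal/mol in electronic energy between the minima at the two ends of the path at B3LYP/def2-SVP//B3LYP-D3(BJ)/def2-SVP in the gas phase. Then comes a reaction energy of 6.8 kcal/mol in electronic energy between the minima at the two ends of the path at M06-2X/def2-TZVP//B3LYP-D3(BJ)/def2-SVP in the gas phase. The remaining level returns a reaction energy of 6.3 kcal/mol in electronic energy between the minima at the two ends of the path at ωB97M-V/def2-TZVP//B3LYP-D3(BJ)/def2-SVP in the gas phase.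

Now the shifts against the geometry's own level. On dispersion: at B3LYP-D3(BJ)/def2-SVP, in electronic energy, the D3(BJ) dispersion term lowers the barrier, counted from the minimum at the reactant end of the path, by 1.1 kcal/mol. In electronic energy in the gas phase, the change from B3LYP-D3(BJ)/def2-SVP to M06-2X/def2-TZVP//B3LYP-D3(BJ)/def2-SVP lowers the barrier, counted from the minimum at the reactant end of the path, by 3.5 kcal/mol. In electronic energy in the gas phase, the change from B3LYP-D3(BJ)/def2-SVP to ωB97M-V/def2-TZVP//B3LYP-D3(BJ)/def2-SVP lowers the barrier, counted from the minimum at the reactant end of the path, by 3.4 kcal/mol.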